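`O=[N+]([O-])c1cccc([C:5]2=[CH:7][C@H:4]3O[C@@H:8]2[CH:2]=[CH:9]3)c1`

Note to self, start with the drawing. C5 bears a phenyl ring with a nitro group meta to the point of attachment; C7, C4 and C8 each bear one hydrogen, and C4 and C8 are the two bridgeheads, linked through the ring oxygen. Labelled, the step is `O=[N+]([O-])c1cccc([C:5]2=[CH:7][C@H:4]3O[C@@H:8]2[CH:2]=[CH:9]3)c1>>O=[N+]([O-])c1cccc([C:5]#[CH:7])c1.o1[cH:4][cH:9][cH:2][cH:8]1`.

The step drawn here, read from left to right, is a retro-Diels-Alder loss of an alkyne from a 7-oxanorbornadiene to a furan.

The reactant side is one molecule, a bicycle: a six-membered carbon ring of C4, C7, C5, C8, C2 and C9, with the oxygen as a one-atom bridge across it and two carbon-carbon double bonds, C5-C7 and C9-C2. The product side is two molecules. One is the aryl alkyne, made of the C5 and C7 edge of the bicycle, with the aryl ring on C5 and a terminal hydrogen on C7. The other is furan, a five-membered ring made of the oxygen and the chain C4, C9, C2, C8. Two bonds break, C4-C7 and C8-C5, and these are the only links between the two fragments. No pair of atoms that is unbonded on the left is bonded on the right, so every new bond on the product side is a new order along a bond already drawn. C5-C7, a double bond in the bicycle, is the triple bond of the alkyne. In furan, written with alternating bonds, C4-C9 rises to a double bond, C2-C8 rises to a double bond, and C9-C2 drops to a single bond.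

A reaction energy here is the product side's energy less the reactant side's, taken between the separate, relaxed molecules of the two sides; in this class one molecule becomes two; the geometries, the harmonic frequencies and the energies all come from one level, B3LYP-D3(BJ)/def2-SVP in the gas phase; each species counts as an ideal gas at 1 atm, 298.15 K. This step's reaction energy is 13.2 kcal/mol in electronic energy and -3.2 kcal/mol in free energy: a correction of -16.4 kcal/mol. By itself the entropy term is -14.0 kcal/mol: each of the two products has translation and rotation of its own, where the one reactant had a single share; the rest of the correction, -2.4 kcal/mol, is zero-point energy and thermal enthalpy. Over 8,144 computed steps of every class in which one molecule becomes two (up to 24 non-hydrogen atoms), the corrections have their median at -15.1 kcal/mol; -17.1 kcal/mol to -13.3 kcal/mol holds four in five; for a step whose class is not counted, that gives: electronic reaction energy less 15.1 kcal/mol, margin 2.0 kcal/mol. That margin comes from the steps counted, most of which lose a small molecule, and does not hold for every class: many steps that split a molecule take off about 18 kcal/mol. Among 242 counted steps of this class the median correction is -15.6 kcal/mol; -17.3 kcal/mol to -14.8 kcal/mol holds four in five; this step lies inside that range. For a further step of the class: take 15.6 kcal/mol off its electronic reaction energy to obtain the one in free energy; margin 1.7 kcal/mol, that range's farthest reach from its median; both margins are on the correction between the two kinds of energy, neither on the level's own error. The coarser rule, worked on this step, gives -1.9 kcal/mol where the calculation has -3.2 kcal/mol: 1.3 kcal/mol apart, inside the coarser rule's margin of 2.0 kcal/mol. The class's rule yields 13.2 kcal/mol less 15.6 kcal/mol, that is -2.4 kcal/mol, and leaves 0.8 kcal/mol to the computed -3.2 kcal/mol: inside the class's margin of 1.7 kcal/mol; on this step the class's rule is the closer of the two.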